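`C=[C:2]=[C:1]([C-:9]=[NH2+:3])[C:6](=C)N`

Three groups meet at C1 of the reactant. One is C2, which is double-bonded to C1 and on its other side to a methylene end. One is C9, a carbon with a formal negative charge and no hydrogen, double-bonded to N3, which carries two hydrogens and a formal positive charge. The third is C6, which bears an amino group and a double bond to a second methylene end. The step as drawn is `C=[C:2]=[C:1]([C-:9]=[NH2+:3])[C:6](=C)N>>C=[C:2]=[C:1]=[C:9]([C:6](=C)N)[NH2:3]`.

The steps classed with this one are steps that start from one molecule, taken from a public data set and computed anew; they share one pattern of bonds with it: a carbon-carbon bond forms, a carbon-carbon bond breaks, a carbon-carbon single bond becomes a double bond and a carbon-nitrogen double bond becomes a single bond. Of a structure only the changing bonds, and which of them have an atom in common, decide on membership; 9 non-hydrogen atoms is the largest member's size.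

What are the two sides of the step? One molecule stands on each side, neither has a ring as drawn, and the two are isomers.

Which carbon changes its partner? The C6-C1 bond breaks and the C9-C6 bond forms: C6 is the atom that passes from C1 to C9.

What changes between C9 and its two other neighbours? C9-N3 drops to a single bond, and C9-C1 rises to a double bond.

What is new in the product `C=[C:2]=[C:1]=[C:9]([NH2:3])[C:6](=C)N`? A chain of three cumulated double bonds runs from the methylene end through C2 and C1 to C9. C9 bears C6 and N3, now a neutral amino group, and the formal charges are gone.

Which atoms share a ring at the saddle point? There C1, C6 and C9 form a ring of three atoms, and C2 and N3 lie outside it.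

The two barriers told here count from the minimum at the reactant end of the path; in this class one molecule passes through the saddle point; all at B3LYP-D3(BJ)/def2-SVP, geometries and harmonic frequencies too, as an ideal gas at 298.15 K and 1 atm. Zero-point energy, thermal enthalpy and entropy all change on the way up; the first two changes, and minus the temperature times the third, make the electronic barrier a free energy of activation. For this step the calculation gives 34.9 kcal/mol in electronic energy and 32.8 kcal/mol in free energy: its correction is -2.1 kcal/mol. 114 steps counted for the class: a median correction of -1.3 kcal/mol, four in five between -2.2 kcal/mol and -0.5 kcal/mol; this step's correction lies inside that range. A margin of 0.9 kcal/mol around the electronic barrier less 1.3 kcal/mol took in at least four in five of these steps: keep it for a further step. Tried on this step: 34.9 kcal/mol with 1.3 kcal/mol taken off comes to 33.6 kcal/mol; the calculation gives 32.8 kcal/mol: 0.8 kcal/mol off, inside the margin.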